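`CC(=O)N1[CH2:6][CH:8]=[C:4](C(=O)C(F)(F)F)[CH2:9]1`

How high is the barrier of this step, and which of its several numbers do I quote?

Let us start with the drawing. The ring nitrogen carries an acetyl group. Its two ring neighbours are C6 and C9, each a saturated carbon. C6 is joined to C8, C9 is joined to C4, and C8-C4 is the ring's double bond. C4 carries the trifluoroacetyl group.

Read from left to right, the step is `CC(=O)N1[CH2:6][CH:8]=[C:4](C(=O)C(F)(F)F)[CH2:9]1>>CC(=O)n1[cH:6][cH:8][c:4](C(=O)C(F)(F)F)[cH:9]1.[H][H]`.

The step drawn here, read from left to right, is a loss of dihydrogen from a five-membered ring (a 1,4-elimination across the ring).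

The H6-H9 bond forms, while H6-C6 and C9-H9 break. C6-C8 and C4-C9 gain double-bond character, and C8-C4 drops to a single bond.

From these structures one would expect a tight transition state, with both carbon-hydrogen bonds partly broken and H6-H9 only partly formed. The forecaster reasoned that the acetyl group on nitrogen would give the hydrogen transfer no help. The forecaster judged that the trifluoroacetyl group would change little, since it would stay conjugated at both ends. The forecaster reasoned that the ring's stabilization on becoming a pyrrole would be limited, and it expected one new H6-H9 bond in place of two carbon-hydrogen bonds to leave the products above the reactant.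

Now we can put numbers on this. The setting, unless another is named: electronic energy, ωB97M-V/def2-TZVP//B3LYP-D3(BJ)/def2-SVP, the gas phase, with a barrier measured from the reactant at its lowest located minimum.

The climb comes out as a barrier of 59.8 kcal/mol above the reactant at its lowest located minimum, in electronic energy at ωB97M-V/def2-TZVP//B3LYP-D3(BJ)/def2-SVP in the gas phase. The blind forecast of 44.0 kcal/mol for the barrier in electronic energy above the reactant at its lowest located minimum at ωB97M-V/def2-TZVP//B3LYP-D3(BJ)/def2-SVP in the gas phase lies 15.8 kcal/mol under the calculated value.

That is the bare electronic figure, and the other kinds of energy can be taken in turn. Zero-point energy is the vibrational energy that a molecule retains in its lowest vibrational state.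

With that term, the same saddle point carries a barrier of 54.8 kcal/mol above the reactant at its lowest located minimum, in electronic energy with zero-point energy at ωB97M-V/def2-TZVP//B3LYP-D3(BJ)/def2-SVP in the gas phase. Enthalpy comes next, with a barrier of 54.4 kcal/mol above the reactant at its lowest located minimum, in enthalpy at ωB97M-V/def2-TZVP//B3LYP-D3(BJ)/def2-SVP in the gas phase. Free energy brings a barrier of 55.4 kcal/mol above the reactant at its lowest located minimum, in free energy (harmonic, 1 atm) at ωB97M-V/def2-TZVP//B3LYP-D3(BJ)/def2-SVP in the gas phase. Treating the low modes separately gives a barrier of 55.3 kcal/mol above the reactant at its lowest located minimum, in free energy (low modes after Grimme, 1 atm) at ωB97M-V/def2-TZVP//B3LYP-D3(BJ)/def2-SVP in the gas phase. The standard state is the remaining switch: the harmonic treatment returns a barrier of 55.4 kcal/mol above the reactant at its lowest located minimum, in free energy (harmonic, 1 M) at ωB97M-V/def2-TZVP//B3LYP-D3(BJ)/def2-SVP in the gas phase, and the low-mode treatment returns a barrier of 55.3 kcal/mol above the reactant at its lowest located minimum, in free energy (low modes after Grimme, 1 M) at ωB97M-V/def2-TZVP//B3LYP-D3(BJ)/def2-SVP in the gas phase.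

Where does the count begin? The path has a starting point of its own, which gives a barrier of 59.8 kcal/mol above the minimum at the reactant end of the path, in electronic energy at ωB97M-V/def2-TZVP//B3LYP-D3(BJ)/def2-SVP in the gas phase.

Where does the step lead?

The path ends with a 14.1 kcal/mol reaction energy between the minima at the two ends of the path, in electronic energy at ωB97M-V/def2-TZVP//B3LYP-D3(BJ)/def2-SVP in the gas phase. The same path shows a 12.8 kcal/mol reaction energy between the minima at the two ends of the path, in electronic energy at B3LYP-D3(BJ)/def2-SVP in the gas phase. The products show a 15.1 kcal/mol reaction energy between the separate, relaxed molecules of the two sides, in electronic energy at ωB97M-V/def2-TZVP//B3LYP-D3(BJ)/def2-SVP in the gas phase. The blind forecast of 2.0 kcal/mol for the reaction energy in electronic energy between the separate, relaxed molecules of the two sides at ωB97M-V/def2-TZVP//B3LYP-D3(BJ)/def2-SVP in the gas phase lies 13.1 kcal/mol under the calculated value.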